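Let us put the starting material on the board: `O[c:8]1[c:7](O)[c:9](O)[nH][cH:6]1`. It is a ring of five atoms, four carbons and one nitrogen, and the nitrogen carries a hydrogen. C9, C7 and C8 are three neighbouring ring carbons, and a hydroxyl group stands on C9, on C7 and on C8. C6 carries only a hydrogen. Both C9 and C6 are bonded to the nitrogen, one on either side of it.

Now the product, `O[C:8]1=[C:7](O)[C:9]2(O)N[CH:6]12`. Here C9 and C6 are bonded directly, so the drawing holds two fused rings: one of three atoms, made of C9, C6 and the nitrogen, and one of four atoms, made of C9, C7, C8 and C6. The bond C9-C6 forms, and nothing is drawn as breaking. In the four-atom ring of the product a double bond is drawn between C7 and C8, while C9 and C6 have only single bonds.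

How high is the climb to such a bicycle, and what can we say of it before we touch this molecule itself? For that we need a convention: barriers are counted from the minimum at the reactant end of the path; unless something else is named they are given in electronic energy, in the gas phase, at ωB97M-V/def2-TZVP//B3LYP-D3(BJ)/def2-SVP. We also need a set of related reactions to lean on.

The class is defined by the bonds that form and change their bond order (C9-C6 forms, and C9-C7 and C7-C8 and C8-C6 change their bond order), by one reactant molecule and by the RGD1 data set, computed anew at B3LYP-D3(BJ)/def2-SVP; nothing else is shared by rule. The numbers of the class are counted over the 37 reactions of this class from the RGD1 data set that we have computed anew, each with a path of our own that joins its two ends.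

Over that set, our anchor is a median barrier of the class of 84.2 kcal/mol in electronic energy above the minimum at the reactant end of the path. Toward the top of the spread stands a 90th-percentile barrier of the class of 96.4 kcal/mol. For the other end of the path we note a median reaction energy of the class of 66.3 kcal/mol in electronic energy.

What does the card say for our own molecule? In the event, the class card's estimate of 83.5 kcal/mol for the barrier in electronic energy above the minimum at the reactant end of the path at ωB97M-V/def2-TZVP//B3LYP-D3(BJ)/def2-SVP in the gas phase, made without this reaction, came out 3.5 kcal/mol too low. How good is this way of estimating over the set itself? The test gives a mean absolute error of 6.6 kcal/mol for the card's own estimate of the barrier in electronic energy (the median of the other members), each member left out in turn, and for 16% of the members the left-out estimate lies within two kcal/mol of the calculated barrier.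

Now to this reaction's own numbers. For the ring closure on the board the calculation finds a barrier of 87.0 kcal/mol in electronic energy above the minimum at the reactant end of the path at ωB97M-V/def2-TZVP//B3LYP-D3(BJ)/def2-SVP in the gas phase. At the product end we have a reaction energy of 62.5 kcal/mol in electronic energy between the minima at the two ends of the path at ωB97M-V/def2-TZVP//B3LYP-D3(BJ)/def2-SVP in the gas phase. As for where on the path the top lies, the saddle point is early.

That leaves the geometry of the one new bond. How far apart are the two carbons when the top of the path is reached? At the transition state the reacting atoms C6 and C9 form a ring of three atoms with the bridging nitrogen. The set spans a 10th-percentile C9-C6 length of 1.85 Å at the transition states of the class and a 90th-percentile C9-C6 length of 1.94 Å. For our molecule, the class card's estimate of 1.88 Å for C9-C6 at the transition state, made without this reaction, came out 0.10 Å too short. The optimised saddle point has C9-C6 measuring 1.98 Å at the transition state.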